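Start with what the drawing shows. In `[H]/[C-:8]=[O+:2]\[H]` the carbon C8 carries one hydrogen and a formal negative charge, and it is drawn doubly bonded to O2, which carries a hydrogen and a formal positive charge. In `N#C[CH3:5]` the carbon C5 is a methyl carbon that sits directly next to the cyano group, and H5 is one of its hydrogens. The product `N#C[CH2:5][CH2:8][OH:2]` has C8 between C5 and H5, with O2 as a hydroxyl group on C8.

What has to happen, then? C5-H5 breaks. C8-C5 forms and C8-H5 forms, and the drawn double bond C8-O2 drops to a single bond. At the saddle point the reacting atoms C8, C5 and H5 make a ring of three atoms.

How high is the climb to that ring, and how much does the answer depend on the level that is asked? A number means nothing until its convention is fixed: barriers are counted from the separated molecules; unless something else is named they are given in electronic energy, in the gas phase, at B3LYP-D3(BJ)/def2-SVP.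

On its own terms, the level that supplied the structures yields a barrier of 1.3 kcal/mol in electronic energy above the separated molecules at B3LYP-D3(BJ)/def2-SVP in the gas phase.

What does a sceptic need next? The same structures, evaluated elsewhere. The nearest relative by name comes up with a barrier of 4.8 kcal/mol in electronic energy above the separated molecules at B3LYP/def2-SVP//B3LYP-D3(BJ)/def2-SVP in the gas phase. As for the difference, set against B3LYP-D3(BJ)/def2-SVP, B3LYP/def2-SVP//B3LYP-D3(BJ)/def2-SVP raises the barrier, counted from the separated molecules, by 3.5 kcal/mol, both in electronic energy in the gas phase.

Next in line is a level that differs in both parts of its name, and the computed result is a barrier of 8.3 kcal/mol in electronic energy above the separated molecules at M06-2X/def2-TZVP//B3LYP-D3(BJ)/def2-SVP in the gas phase. Here, set against B3LYP-D3(BJ)/def2-SVP, M06-2X/def2-TZVP//B3LYP-D3(BJ)/def2-SVP raises the barrier, counted from the separated molecules, by 7.0 kcal/mol, both in electronic energy in the gas phase.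

One level remains, and the single point there returns a barrier of 10.0 kcal/mol in electronic energy above the separated molecules at ωB97M-V/def2-TZVP//B3LYP-D3(BJ)/def2-SVP in the gas phase. How does that stand against the starting value? In this case, set against B3LYP-D3(BJ)/def2-SVP, ωB97M-V/def2-TZVP//B3LYP-D3(BJ)/def2-SVP raises the barrier, counted from the separated molecules, by 8.7 kcal/mol, both in electronic energy in the gas phase.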